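How far along its path does the saddle point of this step lie, and where does that stand among the other steps of its kind?

Let us begin at the reactant end of the path, where no bond has started to change and the two molecules are still separate. The whole change, as drawn, runs `C/[N:8]=[N+:5](\C)[N-:6]C.C[Se][CH:4]=[CH2:9]>>C[Se][C@H:4]1[N:6](C)[N:5](C)[N:8](C)[CH2:9]1`. As drawn, from left to right, this step is a 1,3-dipolar cycloaddition of an azimine to an alkene.

Take the azimine, `C/[N:8]=[N+:5](\C)[N-:6]C`. It is a chain of three nitrogen atoms, N8, N5 and N6, and each of the three carries one methyl group. N8 and N5 are joined by a double bond. N5, the central atom, bears the formal positive charge, and N6, at the end of the chain, bears the formal negative charge. A single bond joins these two as drawn.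

Now the alkene, `C[Se][CH:4]=[CH2:9]`. Its carbon-carbon double bond runs between C4 and C9. C9 is a methylene end, with two hydrogens and nothing else. C4 carries one hydrogen and a selenium atom, and that selenium carries a methyl group. The two alkene carbons therefore differ as drawn: one bears only hydrogens, the other bears hydrogen and selenium. The two end nitrogens differ as well, in their formal charge and in the bond that links each to N5, while each carries the same methyl group.

Read across the arrow. Two bonds form, each from an end of the nitrogen chain to a carbon of the alkene. N8-C9 forms, joining the nitrogen of the drawn double bond to the methylene end. N6-C4 forms, joining the nitrogen with the formal negative charge to the carbon that bears selenium. N8-N5 drops to a single bond, and C9-C4 drops to a single bond. The formal charges are gone in the product, `C[Se][C@H:4]1[N:6](C)[N:5](C)[N:8](C)[CH2:9]1`, a ring of five atoms running C4, N6, N5, N8, C9. All three ring nitrogens keep their methyl groups. The selenium atom forms no new bond and stays on C4, which is drawn with one configuration in the product.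

This path is the exo one, and at the saddle point the reacting atoms N8, C9, C4, N6 and N5 form a ring of five atoms.

A bond's progress is the share made of its change in Wiberg bond order from end to end of the path; the energies, electronic, in the gas phase, at B3LYP-D3(BJ)/def2-SVP, count from the complex of the two partners. This step's barrier is 14.8 kcal/mol and its reaction energy -29.0 kcal/mol. At the saddle point N8-C9 measures 2.11 Å (bond order 0.40) and N6-C4 measures 2.18 Å (bond order 0.35). 37%: so far, on the mean, the two forming bonds have come at the saddle point; over 183 steps of the class, computed alike, the median is 39%, and the middle eight tenths run from 34% to 42%: this step lies inside that span. Of these steps the half with a reaction energy of -29.1 kcal/mol or under has its saddle points at a median of 38%, the other half at 39%: within a point of each other: in this class the two halves do not part; this step is of the less downhill half. Three classes, computed alike and ordered by their median reaction energies, each with that median and, behind it, the median of how far the bonds have come at its saddle points: 228 steps of the kind a 1,3-dipolar cycloaddition of a nitrone to an alkyne: -43.2 kcal/mol, 31%; this step's own class, 183 steps: -29.1 kcal/mol, 39%; 383 steps of the kind an azide-tetrazole ring closure: +0.9 kcal/mol, 36%. In this step's class the bonds have come within 5 points of the class's median in eight of ten or more of the steps: so much to allow for on a next step of the class. At the more reliable ωB97M-V/def2-TZVP the median reaction energy for the azide-tetrazole ring closure would be about -5 kcal/mol in place of +0.9 kcal/mol, so over half of the steps counted for it are downhill, not uphill.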